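`O=C(C(F)(F)F)[C:8]1=[CH:9][CH2:6][CH2:1]1>>O=C(C(F)(F)F)[C:8]([CH:9]=[CH2:6])=[CH2:1]`

`N#Cc1cccc([C:8]2=[CH:9][CH2:6][CH2:1]2)c1>>N#Cc1cccc([C:8]([CH:9]=[CH2:6])=[CH2:1])c1`

Read from left to right, both reactions drawn here are of one class: each is an electrocyclic ring opening of a cyclobutene.

Both reactions start from the same kind of four-membered carbon ring, a cyclobutene with its double bond between C8 and C9 and with C6 and C1 as its two methylene carbons. In the trifluoroacetyl member and the 3-cyanophenyl member alike, the ring bond C6-C1 breaks, and no new pair of atoms becomes bonded. As drawn, C9-C8 drops to a single bond, while C6-C9 and C8-C1 each rise to a double bond. The one thing changed is the group on C8. In the trifluoroacetyl member, C8 carries a carbonyl carbon that bears a trifluoromethyl group. In the 3-cyanophenyl member, C8 carries a benzene ring with a cyano group two ring bonds away from the point of attachment. C8 keeps its three neighbours, and one of them is C1, an end of the bond that breaks. The group therefore stands on a carbon next to that bond, on an atom whose own bonds change order. Each product is an open chain of four carbons in the sequence C1, C8, C9, C6: a diene with methylene ends at C1 and C6 and the group still on C8.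

All barriers here are electronic energies from one level, B3LYP-D3(BJ)/def2-SVP; a gap is called only where it is larger than 1.0 kcal/mol; the energies in both media rest on the geometries optimised in the gas phase; either member's barrier starts from the reactant at its lowest located minimum.

In the gas phase the barrier is 34.1 kcal/mol for the trifluoroacetyl member and 35.4 kcal/mol for the 3-cyanophenyl member; the gap is 1.3 kcal/mol, and the lower barrier is the trifluoroacetyl member's.

The barriers in a conductor-like polarizable continuum model of acetonitrile are 33.6 kcal/mol for the trifluoroacetyl member and 35.3 kcal/mol for the 3-cyanophenyl member: the two lie 1.7 kcal/mol apart, and the trifluoroacetyl member has the lower barrier.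

Set against the gas phase, the conductor-like model of acetonitrile moves the trifluoroacetyl member's barrier by -0.5 kcal/mol and the 3-cyanophenyl member's by -0.1 kcal/mol; the 3-cyanophenyl member's barrier less the trifluoroacetyl member's makes a gap of +1.3 kcal/mol before the change and of +1.7 kcal/mol after, a move of 0.4 kcal/mol.

Taking the counted pairs of the class together, 177 pairs of 120 reactions, the sizes of the moves have these medians: 0.2 kcal/mol for a barrier, 0.2 kcal/mol for a gap; for eight of ten gaps the move is 0.4 kcal/mol or less; where the gap is called in the gas phase, in 110 pairs, the order holds in the conductor-like model of acetonitrile in 108, turns in none and is too close to call in 2; the count takes in this pair too.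

When a further pair of the class is taken up, carry the gap over from the gas phase to the conductor-like model of acetonitrile unchanged and allow 0.4 kcal/mol, which covers eight cases of ten; a single barrier moves no further here than a gap: 0.2 kcal/mol in the median against 0.2 kcal/mol; how true the continuum model is lies outside these numbers.

This pair's own move of the gap, 0.4 kcal/mol, lies within the 0.4 kcal/mol that covers eight cases of ten; the pair's order holds: the trifluoroacetyl member has the lower barrier in the gas phase and in the conductor-like model of acetonitrile.

How often such an estimate holds was counted on some computed cases of the class; for further cases it may hold less often.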